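In the bicyclic reactant `CN(C)[C@H]1[C@H](C#N)[C@H:7]2[N:6]=[N:4][C@:1]1(C)[N:5]=[N:3]2`, the bridgehead C1 carries a methyl group and the bridgehead C7 carries a hydrogen. Three bridges of two atoms each join these two carbons. In the carbon bridge, the atom bonded to C1 bears a dimethylamino group and the atom bonded to C7 bears a cyano group. The other two bridges are nitrogen-nitrogen double bonds, N5-N3 and N6-N4. The step as drawn is `CN(C)[C@H]1[C@H](C#N)[C@H:7]2[N:6]=[N:4][C@:1]1(C)[N:5]=[N:3]2>>CN(C)[C@H]1[C@H](C#N)[CH:7]=[N:6][N:4]=[C:1]1C.[N:3]#[N:5]`. As drawn, from left to right, this step is a retro-Diels-Alder loss of dinitrogen from the bicyclic adduct of an azine and an alkene. Two bonds break, C1-N5 and N3-C7, and N3 and N5 leave as dinitrogen. C1-N4 rises to a double bond, C7-N6 rises to a double bond, N5-N3 rises to a triple bond, and N6-N4 drops to a single bond. The six-membered ring of C1, N4, N6, C7 and the two bridge carbons remains in the organic product.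

The saddle point and the minima on both sides were optimised at B3LYP-D3(BJ)/def2-SVP in the gas phase, and every other level is a single point on those structures. How high is the barrier to this loss of dinitrogen at each level? How far does each single point stand from the level of the geometry? Unless something else is named, an energy here is an electronic energy at B3LYP-D3(BJ)/def2-SVP in the gas phase, and a barrier is counted from the reactant at its lowest located minimum.

On the optimised structures, the calculation gives the step a barrier of 8.7 kcal/mol above the reactant at its lowest located minimum, in electronic energy at B3LYP-D3(BJ)/def2-SVP in the gas phase. A single point on these structures yields a barrier of 8.4 kcal/mol above the reactant at its lowest located minimum, in electronic energy at B3LYP/6-31G(d)//B3LYP-D3(BJ)/def2-SVP in the gas phase. Three further single points use one functional with three basis sets. The first of them yields a barrier of 12.9 kcal/mol above the reactant at its lowest located minimum, in electronic energy at ωB97X-D/def2-SVP//B3LYP-D3(BJ)/def2-SVP in the gas phase. The second has a barrier of 11.8 kcal/mol above the reactant at its lowest located minimum, in electronic energy at ωB97X-D/6-311+G(d,p)//B3LYP-D3(BJ)/def2-SVP in the gas phase. The third has a barrier of 11.7 kcal/mol above the reactant at its lowest located minimum, in electronic energy at ωB97X-D/def2-TZVP//B3LYP-D3(BJ)/def2-SVP in the gas phase.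

What of the energy of the whole step, from the bicycle to the ring and dinitrogen? The step has a reaction energy between the separate, relaxed molecules of the two sides, in electronic energy at B3LYP-D3(BJ)/def2-SVP in the gas phase that comes to -32.0 kcal/mol. The same sequence of single points begins with a reaction energy between the separate, relaxed molecules of the two sides, in electronic energy at B3LYP/6-31G(d)//B3LYP-D3(BJ)/def2-SVP in the gas phase that comes to -36.0 kcal/mol. Next stands a reaction energy between the separate, relaxed molecules of the two sides, in electronic energy at ωB97X-D/def2-SVP//B3LYP-D3(BJ)/def2-SVP in the gas phase that comes to -31.0 kcal/mol. After it comes a reaction energy between the separate, relaxed molecules of the two sides, in electronic energy at ωB97X-D/6-311+G(d,p)//B3LYP-D3(BJ)/def2-SVP in the gas phase that comes to -34.6 kcal/mol. The sequence closes with a reaction energy between the separate, relaxed molecules of the two sides, in electronic energy at ωB97X-D/def2-TZVP//B3LYP-D3(BJ)/def2-SVP in the gas phase that comes to -36.2 kcal/mol.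

The barriers can now be set against the level of the geometry, in the same sequence. For the opening single point, in electronic energy in the gas phase, the change from B3LYP-D3(BJ)/def2-SVP to B3LYP/6-31G(d)//B3LYP-D3(BJ)/def2-SVP moves the barrier, counted from the reactant at its lowest located minimum, by 0.3 kcal/mol, which counts as about the same. With the first of the three basis sets, in electronic energy in the gas phase, the change from B3LYP-D3(BJ)/def2-SVP to ωB97X-D/def2-SVP//B3LYP-D3(BJ)/def2-SVP raises the barrier, counted from the reactant at its lowest located minimum, by 4.2 kcal/mol. With the second, in electronic energy in the gas phase, the change from B3LYP-D3(BJ)/def2-SVP to ωB97X-D/6-311+G(d,p)//B3LYP-D3(BJ)/def2-SVP raises the barrier, counted from the reactant at its lowest located minimum, by 3.1 kcal/mol. With the third, in electronic energy in the gas phase, the change from B3LYP-D3(BJ)/def2-SVP to ωB97X-D/def2-TZVP//B3LYP-D3(BJ)/def2-SVP raises the barrier, counted from the reactant at its lowest located minimum, by 3.0 kcal/mol.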